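`[CH3:9][OH:3].CC(C)(c1ccccn1)[CH:6]=[O:4]>>[CH2:9]=[O:3].CC(C)(c1ccccn1)[CH2:6][OH:4]`

`[CH3:9][OH:3].COC(=O)CC(C)(C)[CH:6]=[O:4]>>[CH2:9]=[O:3].COC(=O)CC(C)(C)[CH2:6][OH:4]`

The pair shown is made of two reactions of a single class: from left to right as drawn, an uncatalysed transfer of two hydrogens from an alcohol to a carbonyl group each time.

The single change between the two structures is one group on the quaternary carbon of the aldehyde: a pyridine ring in the 2-pyridyl member, a methylene carbon bearing an ester group in the (methoxycarbonyl)methyl member. On the left-hand side of each reaction stand methanol, with H9 on C9 and H3 on O3, and the aldehyde, whose carbonyl group is made of C6 and O4. On the right-hand side stand formaldehyde, made of C9 and O3, and a primary alcohol, with the former H9 on C6 and the former H3 on O4. In both reactions the right-hand side has the new bonds H9-C6 and H3-O4, and H9-C9 and O3-H3 are gone. C9-O3 rises to a double bond, and C6-O4 drops to a single bond. The changed group stands on none of the atoms whose bonds change. It sits on the carbon next to C6, with that one carbon between the group and C6. On the left-hand side, C6 is the carbonyl carbon; on the right-hand side, C6 bears the hydroxyl group. In the 2-pyridyl member, the ring is attached through the carbon adjacent to its nitrogen.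

One definition serves both members: right-hand side less left-hand side, taken between the separate, relaxed molecules of the two sides; only the medium changes; the reaction energies stay electronic and at B3LYP-D3(BJ)/def2-SVP; in the solvent model no structure is relaxed again: reactants and products stand as optimised in the gas phase; a difference of 1.0 kcal/mol or less is too close to call; above that, the lower reaction energy is the more negative or less positive one. In the gas phase, 0.4 kcal/mol is computed as the reaction energy of the 2-pyridyl member, 0.9 kcal/mol as that of the (methoxycarbonyl)methyl member: a difference of 0.5 kcal/mol, too close to call. The 2-pyridyl member's reaction energy in a conductor-like polarizable continuum model of acetonitrile amounts to 1.2 kcal/mol, the (methoxycarbonyl)methyl member's to 2.8 kcal/mol; the difference comes to 1.6 kcal/mol, and the lower value belongs to the 2-pyridyl member. Run the (methoxycarbonyl)methyl member's reaction forwards and the 2-pyridyl member's backwards, on paper: the energy of that exchange is the (methoxycarbonyl)methyl member's reaction energy less the 2-pyridyl member's. On going from the gas phase to the conductor-like model of acetonitrile the reaction energy of the 2-pyridyl member shifts by +0.8 kcal/mol, the one of the (methoxycarbonyl)methyl member by +1.9 kcal/mol; the difference was +0.5 kcal/mol and becomes +1.6 kcal/mol: a change of 1.1 kcal/mol. Within the class (242 counted pairs from 215 reactions), this change of medium shifts a reaction energy by 0.8 kcal/mol and the difference within a pair by 0.5 kcal/mol, median sizes; in eight pairs out of ten the difference changes by at most 1.1 kcal/mol; a lower member can be named in the gas phase in 153 pairs: in the conductor-like model of acetonitrile the same member is lower in 143, the other in none, and the call is too close in 10; this pair was itself counted. In the case of one more pair from this class, take the difference as it stands in the gas phase and use that value in the conductor-like model of acetonitrile: eight pairs out of ten stay within 1.1 kcal/mol; in 143 of the 153 ranked pairs the lower member stays the same; one reaction energy alone shifts by 0.8 kcal/mol in the median, more than the 0.5 kcal/mol of a difference but short of double; agreement between the two settings is counted; the accuracy of the continuum model is a separate matter. For this pair the rule is off by 1.1 kcal/mol, a miss within the 1.1 kcal/mol that covers eight pairs in ten; no ranking can be given in the gas phase; in the conductor-like model of acetonitrile the 2-pyridyl member is the lower.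

How often such an estimate holds was counted on some computed cases of the class; for further cases it may hold less often.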